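A: Take the reactant end of the path, `O=[C:4]([CH:2]=[N+:3]=[N-:8])[CH2:5]c1ccco1`. C4 is the carbonyl carbon, and it carries two carbons, C2 and C5. C2 holds one hydrogen and is joined by a double bond, as drawn, to N3, with N8 at the end of that chain. C5 is the methylene carbon, and the furan ring hangs on it.

B: And the other end?

A: Two molecules: nitrogen, `N#N`, and the ketene `O=[C:4]=[CH:2][CH2:5]c1ccco1`. The furan ring comes through as drawn, still on C5, and the oxygen stays on C4. What differs is the carbon skeleton: C5 stands on C2 in the product, where it stood on C4 in the reactant.

B: Spell out the bonds.

A: C2-N3 breaks, and N3-N8 becomes the triple bond of the nitrogen molecule. C5-C4 breaks. C5-C2 forms. C4-C2 rises to a double bond. So two bonds break and one forms.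

B: Then three things are open for me. Where on the path does the transition state lie? How high is it? And does the loss of N3 from C2 run together with the shift of C5, or does one go ahead of the other?

A: We can walk the path and see. Some terms for that walk. Energies are given in electronic energy at B3LYP-D3(BJ)/def2-SVP in the gas phase, unless something else is named, and a barrier is counted from the minimum at the reactant end of the path. Charges are IAO charges and bond orders are Wiberg bond orders in the IAO basis.

B: Start with the top of the climb. What do I look at there?

A: Look at C2, with its bonds to N3 and to C5, and at the bond from C5 to C4. There, at 35% of the stretch of the path in which the bonds change the electronic energy at B3LYP-D3(BJ)/def2-SVP in the gas phase is 42.4 kcal/mol above the minimum at the reactant end of the path, with C5-C2 at 2.25 Å (bond order 0.16), C5-C4 at 1.63 Å (0.74), C2-N3 at 2.08 Å (0.28).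

B: So that point is the saddle?

A: Yes: the transition state comes at 35% of the stretch of the path in which the bonds change, and judged by how far the bond changes have come, the transition state is early.

B: What does that make the barrier?

A: The climb comes out as a 42.4 kcal/mol barrier in electronic energy above the minimum at the reactant end of the path at B3LYP-D3(BJ)/def2-SVP in the gas phase. Beside it stands a 34.7 kcal/mol barrier in electronic energy above the minimum at the reactant end of the path at ωB97M-V/def2-TZVP//B3LYP-D3(BJ)/def2-SVP in the gas phase.

B: Which bond has come the furthest at that saddle point? Does C2-N3 stand out?

A: Compare C2-N3 with each of the other two. C2-N3 is further along than C5-C2 at the transition state, and at the transition state, C5-C4 is less advanced than C2-N3.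

B: That is one point. How do the bonds run over the whole path?

A: The path runs in one stage. Within it, along the path C5-C2 lags behind C2-N3, and along the path C2-N3 changes before C5-C4.

B: Carry on toward the product end. What is left to read there?

A: Watch C5 between C2 and C4, and the distance from C2 to N3, where at 97% of the stretch of the path in which the bonds change the electronic energy at B3LYP-D3(BJ)/def2-SVP in the gas phase is 2.1 kcal/mol below the minimum at the reactant end of the path, with C5-C2 at 1.59 Å (bond order 0.88), C5-C4 at 2.13 Å (0.09), C2-N3 at 2.90 Å (0.00).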